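On seeing `CCC(=O)[N-:9][N+:7](C)=[CH2:2].COC(=O)[CH:4]=[CH2:8]>>CCC(=O)[N:9]1[N:7](C)[CH2:2][CH2:8][C@@H:4]1C(=O)OC`, the forecaster reasoned that the acyl group on N9 should pull density from that nitrogen and dampen its nucleophilicity.

The step drawn here, read from left to right, is a 1,3-dipolar cycloaddition of an azomethine imine to an alkene. Partner A is `[CH2:2]=[N+:7](C)[N-:9]C(=O)CC`, which bears C2, N7 and N9, and partner B is `[CH2:8]=[CH:4]C(=O)OC`, which bears C4 and C8.

The drawing gives the rest of the starting point. N7 carries a methyl group, N9 carries the propanoyl group, and C2 is a bare methylene end. The ester group sits on C4, and C8 is the unsubstituted end of the alkene. Two bonds form, C2-C8 and N9-C4. C2-N7 drops to a single bond, and C8-C4 drops to a single bond. The product as drawn holds a five-membered ring. In that ring N7 and N9 stay bonded to each other, N9 keeps the propanoyl group, and C4 keeps the ester group.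

With N9 damped, the forecaster mistook the carbon end C2 for the electron-rich terminus, which in an azomethine imine is the end nitrogen, and reasoned that C2 should lead the attack. It reasoned that the ester group should make the remote methylene C8 the electrophilic carbon. From its mistaken premise about C2, the forecaster concluded that the richest and the poorest termini should meet in the C2-C8 bond. It expected this pairing to give an easy addition. The forecaster thought that C2-C8 should be the bond in front at the saddle point. It expected N9-C4 to trail as the link between a deactivated nitrogen and the substituted carbon. The forecaster reasoned that both forming bonds should stay long against their final lengths. It concluded that a strongly exothermic ring closure should have its transition state early on the path.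

Now the calculation. As a synthetic chemist I want the geometry before any energy, so I start at the saddle point. The calculation locates it with a single imaginary frequency of 310i cm-1, and the path runs in one stage. The transition state is exo, with the ester carbonyl group s-cis to the reacting C8-C4 double bond.

Take the carbon-carbon bond of the new ring. The optimised structure has C2-C8 measuring 2.11 Å at the transition state. The forecast of 2.15 Å for C2-C8 was 0.04 Å too long, which counts as a hit. The finished ring carries C2-C8 measuring 1.54 Å at the product end of the path.

Now the bond from nitrogen to the ester-bearing carbon. The same saddle structure has N9-C4 measuring 2.41 Å at the transition state. The forecast of 2.55 Å for N9-C4 was 0.14 Å too long, which counts as a hit. In the finished ring this bond comes out as N9-C4 measuring 1.46 Å at the product end of the path.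

Lengths are one ruler, and bond orders are another. By bond order is meant the Wiberg bond order in the IAO basis, by charge the IAO charge, at B3LYP-D3(BJ)/def2-SVP. How far have the two new bonds come at the saddle point? The computed structure shows C2-C8 with a bond order of 0.41 at the transition state and N9-C4 with a bond order of 0.22. C2-C8 has covered 40% of the way to its product bond order, and N9-C4 has covered 21% of the way to its product bond order. On average the two forming bonds stand at 30% of their change in bond order. The blind forecast that the transition state would be early holds: this is an early transition state.

The two old multiple bonds are still there to read, with C2-N7 with a bond order of 1.37 at the transition state and C8-C4 with a bond order of 1.52. The same structure has a synchronicity of 0.69 at the transition state. The motion over the saddle point can be read as well: of the stretching of the two forming bonds in the imaginary mode, C2-C8 makes up 88%. Between the two molecules, partner A has given up 0.06 e of charge at the transition state, and partner B has taken up 0.06 e of charge at the transition state.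

That leaves the energy, which is what decides how a reaction behaves in my hands. Unless something else is named, barriers are counted from the complex of the two partners and given in electronic energy, in the gas phase, at ωB97M-V/def2-TZVP//B3LYP-D3(BJ)/def2-SVP. What does it cost to bend the two partners into this shape? The electronic distortion energy of partner B at B3LYP-D3(BJ)/def2-SVP in the gas phase, 6.2 kcal/mol, is smaller than that of partner A, 14.2 kcal/mol. Set against that cost stands an electronic interaction energy of -20.6 kcal/mol between the two distorted partners at the transition state at B3LYP-D3(BJ)/def2-SVP in the gas phase.

Where does the step end? The calculation arrives at a reaction energy of -39.4 kcal/mol at ωB97M-V/def2-TZVP//B3LYP-D3(BJ)/def2-SVP in the gas phase, in electronic energy, between the minima at the two ends of the path.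

How high is the saddle point itself? It stands at a barrier of 10.9 kcal/mol at ωB97M-V/def2-TZVP//B3LYP-D3(BJ)/def2-SVP in the gas phase, in electronic energy, above the complex of the two partners. The blind forecast of 12.0 kcal/mol for the barrier in electronic energy above the complex of the two partners at ωB97M-V/def2-TZVP//B3LYP-D3(BJ)/def2-SVP in the gas phase was 1.1 kcal/mol too high, which counts as a hit.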